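Bonds to make in `COC(=O)[C:7]#[N+:4][N-:3]C.C[C:5]#[CH:6]>>COC(=O)[c:7]1[n:4][n:3](C)[c:5](C)[cH:6]1`: C7-C6 and N3-C5. Nothing has to break outright, but C7-N4 and C6-C5 are triple bonds as drawn, and each drops to a double bond in the ring as I can draw it. N4-N3 belongs to the changing bonds too, though it is drawn as a plain link on both sides.

Now partner by partner. `C[N-:3][N+:4]#[C:7]C(=O)OC` is a nitrile imine: a chain of three atoms, C7, N4, N3, with N4 in the middle. C7 carries the ester group, N4 has the formal plus charge, and N3 has the formal minus charge and a methyl group. The two ends of that chain are C7 and N3. `[CH:6]#[C:5]C` is propyne: C5 bears a methyl group and C6 bears the terminal hydrogen.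

So the ends of the chain meet the ends of the alkyne: C7 goes to C6, and N3 goes to C5. This pairing joins the carbon with the ester to the alkyne carbon with the hydrogen, and the nitrogen with the methyl group to the alkyne carbon with the methyl group. Read the product `COC(=O)[c:7]1[cH:6][c:5](C)[n:3](C)[n:4]1` round the ring: C7, N4, N3, C5, C6, and back to C7. That is a five-membered ring, a pyrazole, with the ester on C7, methyl groups on the neighbours N3 and C5, and the hydrogen still on C6. N4 is the one ring atom with no substituent. The formal charges of the chain are gone, as the product is drawn with none.

All of this is one step, and C7-C6 and N3-C5 are both made in the same step, on one path from the pair of partners to the ring. At the saddle point the reacting atoms form a ring of five atoms. How high is that saddle point?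

Energies are electronic, at B3LYP-D3(BJ)/def2-SVP; the barrier is counted from the complex of the two partners; each number in a solvent rests on single points at the gas-phase geometries and is set against the gas phase; 0.5 kcal/mol or less counts as about the same. For this addition the calculation finds a barrier of 8.8 kcal/mol in the gas phase. In acetonitrile the conductor-like model raises the barrier by 1.0 kcal/mol and SMD raises it by 1.1 kcal/mol. In toluene the conductor-like model raises the barrier by 0.6 kcal/mol and SMD raises it by 0.6 kcal/mol. In the conductor-like model the barrier comes out about the same in acetonitrile and in toluene: 0.4 kcal/mol apart. The charges are IAO charges. The labelled atoms are C7, N4 and N3 of the three-atom chain and C5 and C6 of the alkyne, and the bonds that change at them are C7-C6 and N3-C5, which are new, and N4-N3, C7-N4 and C6-C5, which are there from the start. Signs aside, the labelled atoms bear 0.17 e less charge at the transition state than at the reactant end of the path. Of every 100 steps computed alike whose labelled atoms bear over 0.10 e less charge, signs aside, at the transition state, acetonitrile in the conductor-like model lowers the barrier in 31, leaves it about the same in 36 and raises it in 33: this step is one of the 33 with the higher barrier; in SMD acetonitrile raises this step's barrier.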